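A: How high is the barrier to turning the amide axis in these two molecules?

B: The energies and geometries were computed with the neural network potential OrbMol v2. Before any number, let us read the structures.

A: Here is compound P, `C1OC[C@@H](C(=O)N2CCC(CC2)c2cn(C)c3c2[c:4](C)[c:1]([NH:3][C:5]([c:6]2cccc(c2)C#N)=[O:7])cn3)C1`, and here is compound Q, `S(Cc1ccccc1)c1s[c:14]([NH:10][C:12](=[O:8])[c:13]2cccc[n:9]2)nc1`.

B: Each shows a rotation about the carbon-nitrogen bond in an N-aryl amide. The axis is C5-N3 in compound P and C12-N10 in compound Q, and in each a carbonyl carbon meets a nitrogen that carries one hydrogen and one aromatic ring carbon.

A: The neighbours differ. In compound P, C1 belongs to a pyridine ring fused to a five-membered pyrrole ring, and its neighbour C4 bears a methyl group, while C5 holds C6 of a benzene ring with a cyano group at the meta position.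

B: In compound Q, C14 sits in a five-membered thiazole ring with the ring nitrogen and the ring sulfur as its neighbours, and a benzyl group hangs through sulfur from the far side of that ring. C12 holds C13 of a pyridine ring, and N9 is bonded to C13.

A: Take compound P first: what does the turn do to it?

B: C1 and H3 of compound P trade places: C1 is on the side of O7 at the outset, H3 at the finish. At the top C1 and H3 of compound P straddle the carbonyl plane and lean toward O7.

A: Now the torsions. At the top the torsion angle O7-C5-N3-H3 of compound P comes to 63°; it is about -165° at the outset and about 0° at the finish. At the outset the torsion O7-C5-N3-C1 of compound P is about -5°, at the top -59°, at the finish about 165°.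

B: Then the bonds and the nitrogen. C5-N3 of compound P goes from 1.36 Å at the outset to 1.45 Å at the top and to 1.37 Å at the finish. At the outset C5-O7 of compound P is 1.22 Å, at the top 1.20 Å, at the finish 1.22 Å. The total of the bond angles around N3 of compound P is 357° at the outset, about 330° at the top and 359° at the finish.

A: Elsewhere in the frame, C1-N3 of compound P turns as well on the way, and the group joined through C5-C6 of compound P turns as well. At the top the departure from flat about C1-N3 of compound P comes to about 85°; it is about 65° at the outset and about 60° at the finish.

B: Numbers mean gas-phase electronic energy, measured from the starting minimum. The path climbs to a saddle point 15.8 kcal/mol above the start for compound P. Each barrier comes from one starting conformer only. The second minimum of compound P sits 1.7 kcal/mol above the first. That second minimum then faces a barrier of 14.1 kcal/mol for the way back of compound P.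

A: Now compound Q, with its pyridine nitrogen beside the carbonyl. At the outset C14 of compound Q stands on the side of O8, and at the finish H10 does. At the top C14 and H10 of compound Q straddle the carbonyl plane and lean away from O8.

B: The angles read as follows. At the top the torsion O8-C12-N10-H10 of compound Q comes to 112°; it is about 180° at the outset and about 10° at the finish. At the top the torsion angle O8-C12-N10-C14 of compound Q comes to -117°; it is about 0° at the outset and about -160° at the finish.

A: Over to the distances. At the top C12-N10 of compound Q comes to 1.44 Å; it is 1.36 Å at the outset and 1.37 Å at the finish. C12-O8 of compound Q moves from 1.22 Å through 1.20 Å at the top to 1.21 Å. C12-C13 of compound Q keeps the value 1.50 Å from start to end. At the outset the angle sum at N10 of compound Q is 360°, at the top about 340°, at the finish 360°.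

B: N9 enters the story here. At the outset the contact H10···N9 of compound Q is 2.2 Å, at the top 2.8 Å, at the finish 3.8 Å. The group joined through C12-C13 of compound Q turns as well.

A: Energies again. This path passes over a saddle point 21.2 kcal/mol above the start for compound Q. The step of compound Q ends 11.6 kcal/mol above its start. Its end state carries a barrier of 9.6 kcal/mol for the way back of compound Q.

B: Compound Q has the higher barrier, 5.4 kcal/mol above that of compound P. Set the drawings side by side once again: the methyl on C4 belongs to compound P, and N9 on C13 belongs to compound Q. These are different molecules, so a gap in barrier need not come from the axis alone.

A: A word on the search. Each molecule has a single computed transition state here, and others may exist.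

B: Then a word on the numbers behind all this. OrbMol v2 imitates ωB97M-V with def2-TZVPD.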